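Groups at the reacting atoms first, read off the drawing: `O=c1o[cH:1][cH:6][cH:7][cH:8]1.COC[C:3](C)=[CH2:9]>>COC[C@@:3]1(C)[C@H:8]2C(=O)O[C@H:1]([CH:6]=[CH:7]2)[CH2:9]1`. As drawn, from left to right, this step is a Diels-Alder reaction of a 2-pyrone with an alkene. In the pyrone `O=c1[cH:8][cH:7][cH:6][cH:1]o1`, C1 bears one hydrogen and sits next to the ring oxygen, and C8 bears one hydrogen and sits next to the ring's carbonyl carbon. C6 and C7, each with one hydrogen, link C1 to C8. In the alkene `[CH2:9]=[C:3](C)COC`, C3 carries a methyl group and a methoxymethyl group, and C9 is a methylene end. Two bonds form: C8-C3 joins the ring carbon beside the carbonyl carbon to the substituted alkene carbon, and C1-C9 joins the ring carbon beside the oxygen to the methylene end. C3-C9 drops to a single bond, C6-C1 and C8-C7 drop to single bonds, and C7-C6 rises to a double bond. New in the product `COC[C@:3]1(C)[CH2:9][C@H:1]2[CH:6]=[CH:7][C@@H:8]1C(=O)O2` is a six-membered carbocycle of C1, C6, C7, C8, C3 and C9, bridged across C1 and C8 by the ester group. C3 is now a quaternary carbon. The geometries come from B3LYP-D3(BJ)/def2-SVP; the barriers, electronic energies in the gas phase, count from the separated molecules. Between B3LYP-D3(BJ)/def2-SVP and ωB97M-V/def2-TZVP this step's barrier moves by +4.3 kcal/mol: from 17.2 kcal/mol to 21.5 kcal/mol. Eight of ten of the 180 steps of its class computed alike show a move between +3.9 kcal/mol and +6.2 kcal/mol, with a median of +4.7 kcal/mol: this step lies inside that span. For a next step of this class computed alike, add the class's median to its barrier at B3LYP-D3(BJ)/def2-SVP and allow 1.5 kcal/mol either way for the barrier at ωB97M-V/def2-TZVP: in the class itself that held for eight of ten or more of the steps. This step's own barriers, 17.2 kcal/mol at B3LYP-D3(BJ)/def2-SVP and 21.5 kcal/mol at ωB97M-V/def2-TZVP, differ by 4.3 kcal/mol; once the median is added the distance is 0.4 kcal/mol (the sum: 21.9 kcal/mol): within the allowance. This step does not belong to the 180 steps counted.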